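Bonds to make and break, by atom label, read off this drawing: `O=[c:1]1[o:7][c:5](-c2ccccc2)[n:4][n:9]1-c1ccc(F)cc1>>O=[C:1]=[O:7].Fc1ccc([N-:9][N+:4]#[C:5]c2ccccc2)cc1`. The step drawn here, read from left to right, is a loss of carbon dioxide from a 1,3,4-oxadiazol-2(3H)-one to a nitrile imine. Two bonds break, C5-O7 and N9-C1, and no bond forms between atoms that stand apart in the reactant. The reactant `O=[c:1]1[o:7][c:5](-c2ccccc2)[n:4][n:9]1-c1ccc(F)cc1` is a five-membered ring of C1, O7, C5, N4 and N9, in that order, with no hydrogen on any ring atom. C1 is a carbonyl carbon: a double bond ties it to an oxygen outside the ring, and it is bonded to O7 and N9 within the ring. C5 carries an unsubstituted phenyl group and is drawn with a double bond to N4. N9 carries a phenyl ring that has fluorine para to the nitrogen. N4 carries nothing outside the ring. Carbon dioxide `O=[C:1]=[O:7]` is built from C1, O7 and the carbonyl oxygen, and C1-O7, single in the reactant, rises to a double bond. The nitrile imine `Fc1ccc([N-:9][N+:4]#[C:5]c2ccccc2)cc1` is an open chain in which N9 is bonded to N4 and its aryl group alone, and C5 to N4 and its phenyl group alone. C5-N4 is drawn triple in this chain. Formal charges appear there as well: plus on N4 and minus on N9, where the reactant as drawn has none. No structure was relaxed in a solvent model: each such model acts on the gas-phase geometries as they are; all barriers rest on electronic energies from B3LYP-D3(BJ)/def2-SVP; every barrier is taken from the reactant at its lowest located minimum. For this step the calculation gives a barrier of 53.6 kcal/mol in the gas phase and of 52.2 kcal/mol in a conductor-like polarizable continuum model of toluene; that makes a shift of -1.4 kcal/mol. With 111 steps of this class counted, the shifts centre on a median of -2.1 kcal/mol, with eight of ten inside -2.8 kcal/mol to -1.4 kcal/mol; this step is one of the counted; it lies at the upper edge of that span. With a further step of the class in view, the class's rule gives that step's barrier in the conductor-like model of toluene as the one in the gas phase less 2.1 kcal/mol; the margin that goes with the estimate is 0.7 kcal/mol, the farthest that the span runs from its median; the margin tells how well the one medium's barrier can stand in for the other's, nothing on the continuum model's accuracy. This step's barrier by the rule is 53.6 kcal/mol less 2.1 kcal/mol, which is 51.5 kcal/mol; in the conductor-like model of toluene the calculation finds 52.2 kcal/mol; the two lie 0.7 kcal/mol apart, inside the margin; without the 2.1 kcal/mol of the rule the gap is 1.4 kcal/mol.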